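Looking at `C/[N:7]=[CH:9]\O.C[CH2:8][CH3:2]>>C[CH:8]=[CH2:2].C[NH:7][CH2:9]O`, how far apart do two kinds of calculation put this step's barrier, and what do I allow for on a next step of its kind?

Start with the bonds to be made and broken: H8-C9 and H2-N7 form, while C8-H8 and C2-H2 break. This step is classed by the bonds that change in it: a carbon-hydrogen bond forms, a hydrogen-nitrogen bond forms, two carbon-hydrogen bonds break, a carbon-carbon single bond becomes a double bond and a carbon-nitrogen double bond becomes a single bond; the other members are steps that start from two molecules, taken from a public data set and computed anew, that share this pattern. Of a structure only the changing bonds, and which of them have an atom in common, decide on membership; 9 non-hydrogen atoms is the largest member's size.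

One partner, `C/[N:7]=[CH:9]\O`, is built around the double bond between C9 and N7: N7 carries a methyl group, and C9 carries a hydroxyl group and one hydrogen. The other partner, `C[CH2:8][CH3:2]`, is propane: C8 is its central carbon, with a methyl group, H8 and one further hydrogen, and C2 is a terminal carbon, with H2 and two further hydrogens. At the saddle point the reacting atoms C8, H8, C9, N7, H2 and C2 form a ring of six atoms. C8-C2 rises to a double bond, giving propene, `[CH2:2]=[CH:8]C`. C9-N7 drops to a single bond, giving `C[NH:7][CH2:9]O`, in which N7 now bears the former H2 and C9 now bears the former H8 beside its hydroxyl group.

Gas phase, electronic energies, barriers from the separated molecules; the geometries come from B3LYP-D3(BJ)/def2-SVP. This step's barrier reads 59.8 kcal/mol at M06-2X/def2-TZVP and 60.9 kcal/mol at ωB97M-V/def2-TZVP, a move by +1.1 kcal/mol. For that change the class's median is +1.1 kcal/mol over 54 steps computed alike; eight of ten lie between +0.3 kcal/mol and +1.8 kcal/mol; this step lies inside that span. To estimate the barrier at ωB97M-V/def2-TZVP of a next step computed alike, take its barrier at M06-2X/def2-TZVP, add the median of the class and keep 0.8 kcal/mol as allowance; eight of ten or more of the counted steps lay inside. Left as it stands, this step's 59.8 kcal/mol at M06-2X/def2-TZVP lies 1.1 kcal/mol from its barrier at ωB97M-V/def2-TZVP; the class's median added gives a sum of 60.9 kcal/mol, 0.0 kcal/mol away: within the allowance. This step belongs to the 54 steps counted.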